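`O=[N+]([O-])[C:1]1=[CH:2][CH2:3][S:4](=O)(=O)[CH2:9][CH:5]=[CH:6]1`

Question: with C3-S4 and C9-S4 to be broken and C3-C2, C1-C6 and C5-C9 to be made double in `O=[N+]([O-])[C:1]1=[CH:2][CH2:3][S:4](=O)(=O)[CH2:9][CH:5]=[CH:6]1>>O=[N+]([O-])/[C:1]([CH:2]=[CH2:3])=[CH:6]/[CH:5]=[CH2:9].O=[S:4]=O`, what barrier does this step carry?

As drawn, from left to right, this step is a cheletropic loss of sulfur dioxide from a 2,7-dihydrothiepine 1,1-dioxide to a hexa-1,3,5-triene whose middle double bond is cis along the chain.

The reactant `O=[N+]([O-])[C:1]1=[CH:2][CH2:3][S:4](=O)(=O)[CH2:9][CH:5]=[CH:6]1` is a seven-membered ring of C1, C2, C3, S4, C9, C5 and C6. S4 is a sulfone sulfur: it bears two doubly bonded oxygens and joins the two methylene carbons C3 and C9. The ring has its double bonds between C1 and C2 and between C5 and C6, and a single bond joins C1 to C6. The nitro group stands on C1, and C2, C5 and C6 each carry one hydrogen.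

C3-S4 and C9-S4 break, and S4 leaves with its two oxygens as `O=S=O`. C3-C2, C5-C9 and C1-C6 each rise to a double bond, and C2-C1 and C6-C5 each drop to a single bond. The new open chain `[CH2:9]=[CH:5]/[CH:6]=[C:1](\[CH:2]=[CH2:3])[N+](=O)[O-]` ends in the methylene carbons C3 and C9, and its middle double bond bears the nitro group on C1.

Electronic energies in the gas phase, barriers from the reactant at its lowest located minimum; both levels on geometries from B3LYP-D3(BJ)/def2-SVP.

The barrier of this step: 18.3 kcal/mol at B3LYP/def2-SVP; 19.8 kcal/mol at B3LYP-D3(BJ)/def2-SVP; the move, +1.5 kcal/mol.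

Computed alike, 137 steps of its class show a median move of +1.6 kcal/mol; between +0.9 kcal/mol and +1.8 kcal/mol fall eight of ten moves: this step lies inside that span.

Take what B3LYP/def2-SVP gives for the barrier of a next step computed alike, add the class's median, and the result estimates the B3LYP-D3(BJ)/def2-SVP barrier within an allowance of 0.7 kcal/mol: eight of ten or more of the steps counted came within the allowance.

If nothing is added, this step's barrier at B3LYP/def2-SVP is 1.5 kcal/mol off the one at B3LYP-D3(BJ)/def2-SVP; counting the median in, the sum is 19.9 kcal/mol, the distance 0.1 kcal/mol: within the allowance.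

This step belongs to the 137 steps counted. B3LYP-D3(BJ)/def2-SVP puts this step's barrier too low: on the same geometries ωB97M-V/def2-TZVP gives 36.6 kcal/mol.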